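In `C[C@@H:5]([CH3:1])[Se@@:8](c1ccc(C(F)(F)F)cc1)=[O:2]>>C[CH:5]=[CH2:1].FC(F)(F)c1ccc([Se:8][OH:2])cc1`, H1-O2 forms. H1-C1 breaks and C5-Se8 breaks. The step drawn here, read from left to right, is a selenoxide syn elimination. The reactant, `CC(C)[Se@](=O)c1ccc(C(F)(F)F)cc1`, is one molecule built around selenium, and no second reagent stands on the left of the arrow. Se8 carries three groups as drawn: the oxygen O2, a benzene ring and the carbon C5. Se8 is also drawn with a defined configuration. The benzene ring has six carbon atoms and bears a trifluoromethyl group on the carbon para to selenium. C5 is the central carbon of an isopropyl group: it bears one hydrogen, one methyl group that carries no label, and C1. C1 is the second methyl carbon, and H1 is one of its three hydrogens. The two methyl groups are alike as drawn, and the labels mark C1 as the one that reacts. The reacting atoms are therefore five: H1 on C1, C1 and C5 of the isopropyl group, and Se8 and O2 of the selenoxide unit. Two molecules stand on the right of the arrow. One is propene, `[CH2:1]=[CH:5]C`, in which C1-C5 rises to a double bond. The other is the selenenic acid `[OH:2][Se:8]c1ccc(C(F)(F)F)cc1`, in which Se8-O2 drops to a single bond, O2 now bears the former H1 and Se8 has lost C5. The benzene ring and its trifluoromethyl group have no bond that changes in the step as drawn. On geometries from B3LYP-D3(BJ)/def2-SVP throughout: electronic energies in the gas phase, with barriers from the reactant at its lowest located minimum. This step's barrier is 16.4 kcal/mol at B3LYP/def2-SVP and 17.1 kcal/mol at B3LYP-D3(BJ)/def2-SVP: it moves by +0.7 kcal/mol. The class's own record, 57 steps computed alike: a median move of +0.7 kcal/mol, eight of ten from +0.1 kcal/mol to +1.3 kcal/mol: this step lies inside that span. The barrier at B3LYP/def2-SVP with the class's median added came within 0.6 kcal/mol of the barrier at B3LYP-D3(BJ)/def2-SVP in eight of ten or more of these steps: allow for as much on a next step of the class. For this step the sum is 17.1 kcal/mol and the barrier at B3LYP-D3(BJ)/def2-SVP 17.1 kcal/mol: 0.0 kcal/mol apart, within the allowance; with nothing added the two barriers lie 0.7 kcal/mol apart; this step is itself among the 57 steps counted. With the geometries unchanged, a better level, ωB97M-V/def2-TZVP, gives this step a barrier of 25.4 kcal/mol.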